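We start where the first thought starts, at the drawing on the board: `CN1[CH2:4][C:1](Br)=[C:6](C)[CH2:7]1>>Cn1[cH:4][c:1](Br)[c:6](C)[cH:7]1.[H][H]`. The step drawn here, read from left to right, is a loss of dihydrogen from a five-membered ring (a 1,4-elimination across the ring). The forecaster pictured one concerted motion in which C4 and C7 each gave up a hydrogen and the ring became an aromatic pyrrole.

Let us read the left side with care. The ring has five atoms: the nitrogen, C4, C1, C6 and C7. The nitrogen carries a methyl group, C1 carries the bromine, and C6 carries a second methyl group. C1 and C6 share the drawn double bond. C4 and C7 are the two saturated ring carbons, each joined to the nitrogen, and among their hydrogens we mark H4 on C4 and H7 on C7. On the right side the ring has two double bonds, and H4 and H7 have left as one molecule. So the bonds that we follow are plain enough: H4-C4 breaks, C7-H7 breaks, and H4-H7 forms. In the drawing, C1-C6 drops to a single bond, while C4-C1 and C6-C7 each rise to a double bond.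

What should all of this cost? The forecaster reasoned that breaking two carbon-hydrogen bonds at once would be the main price of the step, even with the new hydrogen-hydrogen bond forming in the same motion. It expected the aromatic ring and the help of the nitrogen lone pair to bring the barrier slightly down. The forecaster thought that each carbon-hydrogen bond at the transition state would be stretched beyond its normal length and still short of broken. It expected the hydrogen-hydrogen distance there to be already close to that of a free hydrogen molecule. The forecaster reasoned that the forming bond would be well along and that the breaking bonds would be only partway. The forecaster concluded that the transition state would be central.

Now we turn to the calculation and take one item at a time, with the height of the step at the top of the board. What follows is electronic energy at ωB97M-V/def2-TZVP on geometries from B3LYP-D3(BJ)/def2-SVP in the gas phase wherever nothing else is named, with each barrier counted from the minimum at the reactant end of the path. For the climb itself the calculation gives a barrier in electronic energy above the minimum at the reactant end of the path at ωB97M-V/def2-TZVP//B3LYP-D3(BJ)/def2-SVP in the gas phase that comes to 50.1 kcal/mol. The blind forecast of 44.0 kcal/mol for the barrier in electronic energy above the minimum at the reactant end of the path at ωB97M-V/def2-TZVP//B3LYP-D3(BJ)/def2-SVP in the gas phase was 6.1 kcal/mol too low. Beside it on the board we write a reaction energy in electronic energy between the minima at the two ends of the path at ωB97M-V/def2-TZVP//B3LYP-D3(BJ)/def2-SVP in the gas phase that comes to 7.9 kcal/mol.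

Next comes the geometry, and we begin with the hydrogen on C7. The stretch runs from a C7-H7 distance of 1.12 Å at the reactant end of the path to a C7-H7 distance of 1.52 Å at the transition state. The forecast of 1.45 Å for C7-H7 was 0.07 Å too short, which counts as a hit. Now the new bond, where the optimised structure has an H4-H7 distance of 1.10 Å. As for that distance, the forecast of 0.95 Å for H4-H7 was 0.15 Å too short. The departing molecule has an H4-H7 distance of 0.76 Å at the product end of the path. At the other methylene end of the ring, we read an H4-C4 distance of 1.12 Å at the reactant end of the path and then an H4-C4 distance of 1.50 Å at the transition state. H4-C4 at the transition state, 1.50 Å, and C7-H7, 1.52 Å, are about the same.

Distances alone leave us short of a scale for the changes in bonding, so we add one. By bond order is meant the Wiberg bond order in the IAO basis, by charge the IAO charge, at B3LYP-D3(BJ)/def2-SVP. At the saddle point the calculation has a bond order of 0.41 for H4-H7 at the transition state, a bond order of 0.47 for H4-C4 and a bond order of 0.47 for C7-H7. Inside the ring we find a bond order of 1.19 for C4-C1, a bond order of 1.18 for C6-C7 and a bond order of 1.59 for C1-C6. The charges go on the board as well, atom by atom. For the departing hydrogen on C4 we set H4 with a charge of 0.10 e at the reactant end of the path beside H4 with a charge of -0.02 e at the transition state. Its carbon has C4 with a charge of -0.13 e at the reactant end of the path beside C4 with a charge of -0.09 e at the transition state.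

Now we ask how the path runs. Along the path the bonds change in one stage. Looking at the pairs, along the path C7-H7 and H4-C4 change together. Along the path H4-C4 and H4-H7 change together, and along the path C7-H7 and H4-H7 change together. For the new bond, H4-H7 has covered 41% of the way to its product bond order at the transition state. On the two bonds that break, H4-C4 has covered 49% of the way to its product bond order, and C7-H7 has covered 49% of the way to its product bond order. The guess that the forming bond would be further along than the breaking bonds does not hold: by this measure it is a little behind them. At the transition state, C7-H7 and H4-C4 are about equally far along. Across the whole set, the three forming and breaking bonds have made 46% of their change in bond order on average at the transition state. On the position of the saddle point along the path, the blind forecast that the transition state would be central holds: the saddle point is central.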